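Bonds to make and break, labels as in `CO[c:6]1c(=O)o[cH:5][cH:9][cH:4]1.CO[C:3]#[CH:1]>>CO[C@:6]12C(=O)O[C@H:5]([CH:9]=[CH:4]1)[CH:1]=[C:3]2OC`. The step drawn here, read from left to right, is a Diels-Alder reaction of a 2-pyrone with an alkyne. Two bonds form, C6-C3 and C5-C1, and nothing breaks outright: every atom pair joined on the left is still joined on the right. On the left, `CO[c:6]1[cH:4][cH:9][cH:5]oc1=O` is a six-membered ring of five carbons and one oxygen, with a carbonyl carbon next to that oxygen. In this ring C6 stands between the carbonyl carbon and C4 and carries a methoxy group, while C5 is bonded to the ring oxygen and carries a hydrogen. The partner `[CH:1]#[C:3]OC` is a terminal alkyne with a methoxy group on C3 and a hydrogen on C1. C6-C3 joins the two carbons that carry methoxy groups, and C5-C1 joins the two that carry hydrogen. On the right, `CO[C:3]1=[CH:1][C@H:5]2[CH:9]=[CH:4][C@:6]1(OC)C(=O)O2` is one bicyclic molecule in which three two-atom bridges link C6 and C5: the carbonyl carbon with the ring oxygen, C4 with C9, and C3 with C1. C3-C1, triple on the left, is a double bond on the right. Drawn with alternating bonds, the starting ring has C6-C4 and C9-C5 double; each drops to a single bond, and C4-C9 rises to a double bond. Both levels are run on one set of geometries, from B3LYP-D3(BJ)/def2-SVP; the energies are electronic, in the gas phase; each reaction energy is taken between the separate, relaxed molecules of the two sides. This step's reaction energy reads -43.2 kcal/mol at B3LYP-D3(BJ)/def2-SVP and -35.7 kcal/mol at B3LYP-D3(BJ)/def2-TZVP; that is a shift of +7.5 kcal/mol. In this class, with 389 steps counted, the same change of level shifts the reaction energy by +7.0 kcal/mol in the median, by +6.3 kcal/mol to +8.0 kcal/mol in eight of ten; this step, one of those counted, lies inside that span. With a further step of this class in hand, add 7.0 kcal/mol to the value at B3LYP-D3(BJ)/def2-SVP, and the result estimates its reaction energy at B3LYP-D3(BJ)/def2-TZVP, give or take 1.0 kcal/mol, as far as that span reaches from the median; what the margin covers is the shift's spread among the counted steps, not the error of either level. For this step the rule yields -43.2 kcal/mol plus 7.0 kcal/mol, that is -36.2 kcal/mol; the calculation at B3LYP-D3(BJ)/def2-TZVP has -35.7 kcal/mol, 0.5 kcal/mol away, inside the margin. This step's reaction energy is better taken from ωB97M-V/def2-TZVP, which on the same geometries gives -46.1 kcal/mol.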